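Question: for the addition of `C/[CH:4]=[O+:2]/[O-:7]` to `[H]/N=[CH:6]\C` that gives the hydroperoxide `[H]/N=C(\C)C(C)OO`, how high is the barrier, how long are the forming bonds at the saddle point, and where along the path does the saddle point lie?

On seeing the structures, the forecaster thought of an insertion of the first molecule into a carbon-hydrogen bond of the second. The forecaster reasoned that C4 should be the electrophilic end and that the terminal oxygen O7 should be the basic one. It reasoned that H6 would be given up easily, much like the hydrogen of an aldehyde. The forecaster pictured O7 reaching for H6 while C4 would close onto C6. It thought that the nitrogen and the carbon-nitrogen double bond would feed electron density to C6 as the hydrogen left. The carbonyl oxide was thought to be highly reactive, so the forecaster expected the climb to stay moderate. It also reasoned that breaking a carbon-hydrogen bond would still cost something and that both molecules would have to distort. For the geometry, the forecaster expected the hydrogen to sit roughly midway between its two partners. It expected the carbon-carbon contact to be longer than a single bond but within bonding range. With all three bonds partly changed, the forecaster concluded that the transition state should be central.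

Now the answer, starting from what the drawing fixes. In the labelled reaction `C/[CH:4]=[O+:2]/[O-:7].[H]/N=[CH:6]\C>>[H]/N=[C:6](\C)[CH:4](C)[O:2][OH:7]` four atoms of the two molecules are rejoined. O7-H6 forms and C4-C6 forms. C6-H6 breaks. The carbon-nitrogen double bond is drawn unchanged on both sides, and so is the oxygen-oxygen link between O2 and O7. For the naming, partner A is `C/[CH:4]=[O+:2]/[O-:7]`, which bears O2, C4 and O7, and partner B is `[H]/N=[CH:6]\C`, which bears C6 and H6. The reacting atoms O7, O2, C4, C6 and H6 close a ring of five atoms at the transition state. On the course of the path, the path runs in one stage.

The geometry of the saddle point comes next, beginning with the hydrogen. The calculation gives an O7-H6 distance of 1.35 Å at the transition state, against an O7-H6 distance of 0.99 Å at the product end of the path. On this length: the blind forecast of 1.30 Å for O7-H6 at the transition state came out 0.05 Å too short, which counts as a hit. The bond that the hydrogen leaves starts with a C6-H6 distance of 1.10 Å at the reactant end of the path, and the calculation puts it at a C6-H6 distance of 1.28 Å at the transition state. For the carbon-carbon contact the calculation gives a C4-C6 distance of 2.17 Å, which ends as a C4-C6 distance of 1.53 Å at the product end of the path. On this length: the blind forecast of 2.15 Å for C4-C6 at the transition state came out 0.02 Å too short, which counts as a hit.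

The frontier orbitals say which way charge can flow between the two molecules. According to the calculation, the gap from the HOMO of partner B to the LUMO of partner A at B3LYP-D3(BJ)/def2-SVP, 5.0 eV, is smaller than the gap from the HOMO of partner A to the LUMO of partner B at B3LYP-D3(BJ)/def2-SVP, 6.3 eV. The flow itself is counted in charges, and for these and for the bond orders below, bond orders are Wiberg bond orders in the IAO basis and charges are IAO charges, at B3LYP-D3(BJ)/def2-SVP. The calculation finds that partner B has given up 0.05 e of charge at the transition state. On the oxygen that receives the hydrogen the calculation gives a charge of -0.48 e on O7 at the reactant end of the path and a charge of -0.37 e on O7 at the transition state. The hydrogen in transit carries a charge of 0.16 e on H6 at the reactant end of the path and a charge of 0.21 e on H6 at the transition state.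

The height of the climb is the next part of the question. As to the convention, what follows is electronic energy at M06-2X/def2-TZVP on geometries from B3LYP-D3(BJ)/def2-SVP in the gas phase wherever nothing else is named, with each barrier counted from the separated molecules. The calculation gives a barrier in electronic energy above the separated molecules at M06-2X/def2-TZVP//B3LYP-D3(BJ)/def2-SVP in the gas phase that comes to 16.2 kcal/mol. On the barrier: the blind forecast of 12.0 kcal/mol for the barrier in electronic energy above the separated molecules at M06-2X/def2-TZVP//B3LYP-D3(BJ)/def2-SVP in the gas phase came out 4.2 kcal/mol too low.

What remains is the place of the saddle point along the path, and the bond orders speak to it. For the two bonds of the hydrogen the calculation gives a bond order of 0.35 for O7-H6 at the transition state and a bond order of 0.54 for C6-H6. By the calculation, O7-H6 and C6-H6 are about equally far along at the transition state. For the two forming bonds, the bond order of O7-H6 at the transition state, 0.35, and that of C4-C6, 0.33, are about the same. For the carbon-oxygen bond inside partner A the calculation gives a bond order of 1.29 for C4-O2 at the transition state. Counted as progress, O7-H6 has covered 44% of the way to its product bond order, and C4-C6 has covered 35% of the way to its product bond order. For the breaking bond, C6-H6 has covered 40% of the way to its product bond order. Over the set, on average the three forming and breaking bonds stand at 39% of their change in bond order. On the position of the saddle point: the blind forecast that the transition state would be central does not hold: the saddle point is early.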